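`C(c1ccccc1)#[C:3][C@:2]1([OH:6])[CH2:4][CH2:9][O:1][CH2:5][C@@H:8]1[NH:7]Cc1ccccc1`

I start with the rings. A saturated oxygen ring sits at the centre, and a benzene ring lies at the far end of each of its arms. One arm leaves C2 through the alkyne at C3. The other leaves C8 through N7 and a methylene. I draw it: `C(c1ccccc1)#[C:3][C@:2]1([OH:6])[CH2:4][CH2:9][O:1][CH2:5][C@@H:8]1[NH:7]Cc1ccccc1`

No bond forms or breaks: this is a tetrahydropyran ring moving out of its chair. The fold runs through C4-C9-O1-C5-C8-C2. C2 carries the hydroxyl O6 and the alkyne. Its neighbour C8 carries N7 and a hydrogen. The benzene rings ride along at the ends of their arms. Both energies and geometries are those of OrbMol v2, a neural network potential.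

The drawing leaves things open. Where do the groups on C2 and C8 stand in the chair? Must a chair with an axial group be the lower of the ring's chairs? What shape does the ring fold into? How puckered is it along the way? How much energy does the fold cost?

I read the start. N7 on C8 is equatorial, O6 on C2 is equatorial and C3 on C2 is axial in the starting chair. A chair with an axial group need not be the lower of the ring's two chairs. Now I follow the fold. A chair stands at the start and a twist-boat at the end. The potential approximates ωB97M-V in def2-TZVPD. The ring's puckering amplitude reads 0.59 Å at the saddle point, against 0.57 Å in the chair and 0.77 Å in the twist-boat.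

Now the energies. Barriers count from the starting minimum, as gas-phase electronic energy. The path crosses a saddle point 10.2 kcal/mol above the start. A single starting conformer stands behind the barrier. The second minimum sits 7.2 kcal/mol above the first. The twist-boat faces 3.0 kcal/mol for the reverse step. The inverted chair lies beyond this step and was not calculated.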